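`Clc1ccccc1[C@@:11]12[CH:7]=[CH:4][C@@H:8]([CH:9]=[CH:3]1)[CH2:2][CH2:10]2`

The bonds to follow are C11-C10 and C8-C2, in the step `Clc1ccccc1[C@@:11]12[CH:7]=[CH:4][C@@H:8]([CH:9]=[CH:3]1)[CH2:2][CH2:10]2>>Clc1ccccc1-[c:11]1[cH:7][cH:4][cH:8][cH:9][cH:3]1.[CH2:2]=[CH2:10]`. The step drawn here, read from left to right, is a retro-Diels-Alder loss of an alkene from a bicyclooctadiene to an arene.

The reactant is a bicyclic hydrocarbon skeleton with one aryl substituent. Its two bridgehead carbons, C11 and C8, are linked by three bridges of two carbons each. In one bridge, C7 and C4 are joined by a double bond, with C7 bonded to C11 and C4 bonded to C8. In the second, C3 and C9 are joined by a double bond, with C3 bonded to C11 and C9 bonded to C8. The third bridge is saturated: C10 is bonded to C11, C2 is bonded to C8, and C2-C10 is a single bond. C11 carries the ortho-chlorophenyl group and no hydrogen, while C8 carries one hydrogen. C7, C4, C9 and C3 carry one hydrogen each, and C2 and C10 are methylene carbons.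

The product side holds two molecules. One is ethene, built from C2 and C10. The other is a chlorobiphenyl, with its chlorine ortho to the bond between the two rings. C11-C10 and C8-C2 break, and no bond forms between atoms that were unbonded in the reactant. C2-C10 rises to a double bond. C11 is left with three carbon neighbours, and C8 with two carbons and its hydrogen.

The new arene ring has six carbons. Its atoms are C11, C7, C4, C8, C9 and C3. C7-C4 and C9-C3 are drawn double in the reactant, C11-C7, C11-C3, C4-C8 and C8-C9 are drawn single, and all six are drawn as arene bonds in the product.

Each reaction energy is taken between the separate, relaxed molecules of the two sides; the comparison is of electronic energies in the gas phase; both levels are run on one set of geometries, from B3LYP-D3(BJ)/def2-SVP. The reaction energy of this step is -4.4 kcal/mol at M06-2X/def2-TZVP, -1.2 kcal/mol at ωB97M-V/def2-TZVP, a shift of +3.2 kcal/mol. Among the 149 steps counted for this class, the shift has its median at +3.3 kcal/mol; +2.9 kcal/mol to +3.8 kcal/mol holds eight of ten; this step is among those counted and lies inside that span. For a further step in this class, its reaction energy at M06-2X/def2-TZVP plus 3.3 kcal/mol stands for the one at ωB97M-V/def2-TZVP, allowing 0.5 kcal/mol, that span's farthest reach from its median; the margin is on the shift between the two levels alone, not on how accurate either level is. Worked on this step, -4.4 kcal/mol plus 3.3 kcal/mol makes -1.1 kcal/mol; the value computed at ωB97M-V/def2-TZVP is -1.2 kcal/mol, a gap of 0.1 kcal/mol, inside the margin.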